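Which bonds have to be made and broken in `O=[S:8]1(=O)[CH2:1][CH:5]=[CH:2][C@@H:7]1Cc1ccccc1>>O=[S:8]=O.c1ccc(C/[CH:7]=[CH:2]\[CH:5]=[CH2:1])cc1`, starting with C1-S8 and C7-S8, and what stands on each side of the arrow?

The step drawn here, read from left to right, is a cheletropic loss of sulfur dioxide from a 3-sulfolene to a diene.

C1-S8 and C7-S8 are the two bonds that break, and both belong to S8. C1-C5 rises to a double bond, C2-C7 rises to a double bond, and C5-C2 drops to a single bond. The carbons of these three bonds are joined in pairs on both sides of the arrow, each pair by a bond of a new order. The left side is one molecule, a five-membered ring of one sulfur and four carbons. The ring runs S8, C1, C5, C2, C7 and back to S8. S8 carries two oxygens, each drawn with a double bond. C1 is a methylene group, C5 and C2 carry one hydrogen each, and C7 carries one hydrogen and a benzyl group. C7 is drawn as a stereocentre in the ring. The right side is two molecules. One is sulfur dioxide, S8 with its two oxygens. The other is the open chain C1, C5, C2, C7, a diene that ends at C1. At C2-C7 the drawing sets the benzyl group and C5 on the same side of the double bond.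

The comparison is of electronic energies in the gas phase; the geometries come from B3LYP-D3(BJ)/def2-SVP and stay the same at both levels; a reaction energy is the difference between the separate, relaxed molecules of the two sides. At M06-2X/def2-TZVP this step's reaction energy is 17.2 kcal/mol; at ωB97M-V/def2-TZVP it is 17.9 kcal/mol: a shift of +0.7 kcal/mol. Within the class, over 493 counted steps, the median shift is +0.8 kcal/mol and eight of ten fall between +0.4 kcal/mol and +1.5 kcal/mol; this step is among those counted and lies inside that span. Given a further step of the class, its reaction energy at M06-2X/def2-TZVP plus 0.8 kcal/mol stands for the one at ωB97M-V/def2-TZVP, allowing 0.7 kcal/mol (how far the span above reaches from its median); what the margin covers is the shift's spread among the counted steps, not the error of either level. Worked on this step, 17.2 kcal/mol plus 0.8 kcal/mol makes 18.0 kcal/mol; the value computed at ωB97M-V/def2-TZVP is 17.9 kcal/mol, 0.1 kcal/mol away, inside the margin.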